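`C[C:8](=[O:7])[C@H:1](c1ccoc1)[SiH3:6]`

Si6-O7 has to form and Si6-C1 has to break in `C[C:8](=[O:7])[C@H:1](c1ccoc1)[SiH3:6]>>C/[C:8]([O:7][SiH3:6])=[CH:1]\c1ccoc1`. Read the left side atom by atom. C1 carries Si6, one hydrogen and a furan ring, a five-membered ring with one oxygen atom, and C1 is joined to C8. C8 carries a methyl group and is double-bonded to O7. O7 carries nothing but its double bond to C8 on the left side. The chain Si6, C1, C8, O7 counts four atoms, with Si6 at one end of it and O7 at the other.

The step drawn here, read from left to right, is a 1,3-shift of a silyl group from carbon to oxygen.

On the right side Si6 is bonded to O7, C1 keeps its hydrogen and its furan ring, and C8 keeps its methyl group. Si6 carries three hydrogens on both sides. C1-C8 rises to a double bond. C8-O7 drops to a single bond.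

A drawing of two ends says nothing about what lies between them, and a careful reader takes neither end on trust. The questions go to the calculation, one at a time, each on named atoms. Two conventions come before any number. The level is B3LYP-D3(BJ)/def2-SVP in the gas phase and the energies are given in electronic energy, unless something else is named; a barrier is counted from the minimum at the reactant end of the path. Bond orders are Wiberg bond orders in the IAO basis and charges are IAO charges.

Start with Si6: at what distance from O7 does it stand, and what bond order does Si6-C1 carry? At 2% of the stretch of the path in which the bonds change the electronic energy at B3LYP-D3(BJ)/def2-SVP in the gas phase is 6.4 kcal/mol above the minimum at the reactant end of the path, with Si6-O7 at 2.56 Å (bond order 0.07), Si6-C1 at 1.95 Å (0.82).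

The atoms to check stay the same: Si6, O7 and C1. Further along the stretch, what have Si6-O7 and Si6-C1 become? At 49% of that stretch the energy is 25.8 kcal/mol, with Si6-O7 at 2.00 Å (bond order 0.34), Si6-C1 at 2.18 Å (0.53).

Where does the transition state lie? The transition state comes at 56% of the stretch of the path in which the bonds change. How much of their change in bond order have Si6-O7 and Si6-C1 made there? The two forming and breaking bonds have made 54% of their change in bond order at the transition state, on average: by that measure (under 40% early, over 60% late) it is central; where it lies on the way, in per cent of the stretch, is another measure.

And how high is the climb to that transition state? The calculation gives a barrier in electronic energy above the minimum at the reactant end of the path at B3LYP-D3(BJ)/def2-SVP in the gas phase that comes to 26.9 kcal/mol. Beside it stands a barrier in electronic energy above the minimum at the reactant end of the path at ωB97M-V/def2-TZVP//B3LYP-D3(BJ)/def2-SVP in the gas phase that comes to 24.0 kcal/mol. The path runs in one stage.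

The point at 49% of the stretch of the path in which the bonds change is not the path's end: its energy stands 34.2 kcal/mol above the minimum at the product end of the path. For the whole step the calculation finds a reaction energy of -8.4 kcal/mol in electronic energy between the minima at the two ends of the path at B3LYP-D3(BJ)/def2-SVP in the gas phase.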